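`C[C:4](=[O:1])[C@@H:5](c1ccncc1)[SiH3:9]>>C/[C:4]([O:1][SiH3:9])=[CH:5]\c1ccncc1`

`CC(C)(C)[C@@H:5]([C:4](C)=[O:1])[SiH3:9]>>CC(C)(C)/[CH:5]=[C:4](\C)[O:1][SiH3:9]`

Read from left to right, both reactions drawn here are of one class: each is a 1,3-shift of a silyl group from carbon to oxygen.

Both reactions start from a methyl ketone: the carbonyl carbon C4 carries a methyl group, is double-bonded to O1 and is joined to C5. In both, C5 also bears one hydrogen and a silyl group, attached through its silicon atom Si9. The bond changes as drawn are common to the two reactions: Si9-O1 forms and Si9-C5 breaks, C4-O1 drops to a single bond, and C5-C4 rises to a double bond. The one group that is changed stands on C5, itself a reacting atom, the carbon that gives up its bond to Si9. In the 4-pyridyl member this group is a pyridine ring of six atoms, attached through the ring carbon opposite the ring nitrogen. In the tert-butyl member it is a carbon bearing three methyl groups. Each product is a silyl enol ether: C4 carries the methyl group and O1, O1 carries the silyl group, and C5 keeps its hydrogen and its member's group.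

Both kinds of energy are computed on one set of geometries, optimised at B3LYP-D3(BJ)/def2-SVP, with the harmonic frequencies from there; two barriers that lie 1.0 kcal/mol or less apart count as too close to call; for either member a barrier is the height above the reactant at its lowest located minimum; all barriers here come from one level, B3LYP-D3(BJ)/def2-SVP, in the gas phase; for the free energies every molecule counts as an ideal gas at 1 atm and 298.15 K. In electronic energy the barrier is 26.4 kcal/mol for the 4-pyridyl member and 29.4 kcal/mol for the tert-butyl member; the gap is 3.0 kcal/mol, and the lower barrier is the 4-pyridyl member's. The 4-pyridyl member's barrier stands at 27.1 kcal/mol and the tert-butyl member's at 29.5 kcal/mol in free energy, a gap of 2.4 kcal/mol with the 4-pyridyl member as the lower. Going from electronic energy to free energy, the barrier of the 4-pyridyl member moves by +0.7 kcal/mol, that of the tert-butyl member by +0.1 kcal/mol; taken as the tert-butyl member's barrier less the 4-pyridyl member's, the gap is +3.0 kcal/mol in electronic energy and +2.4 kcal/mol in free energy, a move of 0.6 kcal/mol. For the 196 pairs counted in this class, which 185 reactions make up, the median size of a barrier's move is 0.4 kcal/mol, that of a gap's move 0.5 kcal/mol; 0.9 kcal/mol or less is the move of eight gaps in ten; where the gap is called in electronic energy, in 127 pairs, the order holds in free energy in 105, turns in none and is too close to call in 22; this pair is one of those counted. For a further pair of this class, the gap in electronic energy stands for the gap in free energy, give or take 0.9 kcal/mol in eight cases of ten; the barriers themselves move no further in this class: 0.4 kcal/mol in the median against 0.5 kcal/mol; these numbers leave aside how near the harmonic treatment comes to the truth. The gap of this pair moves by 0.6 kcal/mol, which lies within the 0.9 kcal/mol that covers eight cases of ten; the pair's order holds: the 4-pyridyl member has the lower barrier in electronic energy and in free energy.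

How often such an estimate holds was counted on some computed cases of the class; for further cases it may hold less often.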